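`C[C:9](C)=[S+:1][O-:7].N#Cc1cccc([C:8]#[CH:6])c1`

The ring to keep in mind has five atoms at the saddle point: C9, S1 and O7 from one molecule, C6 and C8 from the other. As drawn, the whole step is `C[C:9](C)=[S+:1][O-:7].N#Cc1cccc([C:8]#[CH:6])c1>>C[C:9]1(C)[S:1][O:7][CH:6]=[C:8]1c1cccc(C#N)c1`. As drawn, from left to right, this step is a 1,3-dipolar cycloaddition of a sulfine (a thiocarbonyl oxide) to an alkyne.

Notes for later, one molecule at a time. The sulfine is `C[C:9](C)=[S+:1][O-:7]`. C9 carries two methyl groups and a double bond to S1. S1 carries the formal plus charge, and O7, bonded only to S1, carries the formal minus charge. The alkyne is `[CH:6]#[C:8]c1cccc(C#N)c1`. C6 is the terminal alkyne carbon and bears one hydrogen. C8 is the inner alkyne carbon and bears a benzene ring, and on that ring the cyano group stands meta to the alkyne. The product is `CC1(C)SOC=C1c1cccc(C#N)c1`.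

Now the bookkeeping, read straight off the drawings. Two bonds form: C9-C8 and O7-C6. The pairing is worth writing down: the dimethyl carbon C9 joins the aryl-bearing carbon C8, and the oxygen O7 joins the hydrogen-bearing carbon C6. No bond breaks outright. C9-S1 drops to a single bond. C8-C6, a triple bond in the alkyne, ends as a double bond in the product. S1-O7 is drawn single on both sides, and the formal charges on S1 and O7 are absent from the product.

Checking each reacting atom in the product is a good habit here. C9 ends with four single bonds, to its two methyl groups, to S1 and to C8. C8 still bears the benzene ring and is bonded to C9 and C6. C6 still bears its hydrogen and is now bonded to O7. S1 has two single bonds, one to C9 and one to O7. The new ring is closed through all five of these atoms, and the methyl groups, the benzene ring and the cyano group stand on it or on its substituent just as they were drawn in the starting molecules.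

A bond's progress is the share made of its change in Wiberg bond order from end to end of the path; the energies, electronic, in the gas phase, at B3LYP-D3(BJ)/def2-SVP, count from the complex of the two partners. This step's barrier is 20.3 kcal/mol and its reaction energy -48.1 kcal/mol. At the saddle point C9-C8 measures 2.52 Å (bond order 0.23) and O7-C6 measures 1.87 Å (bond order 0.45). 32%: so far, on the mean, the two forming bonds have come at the saddle point; over 405 steps of the class, computed alike, the median is 30%, and the middle eight tenths run from 28% to 31%: this step lies at the upper edge of that span, within a point of its end. Of these steps the half with a reaction energy of -57.5 kcal/mol or under has its saddle points at a median of 29%, the other half at 30%: within a point of each other: in this class the two halves do not part; this step is of the less downhill half. Its class beside two others computed alike, in the order of their median reaction energies; each gives that median and the median of how far the bonds have come at the saddle points: this step's class, 405 steps: -57.5 kcal/mol, 30%; a 1,3-dipolar cycloaddition of an azide to an alkene, 434 steps: -21.0 kcal/mol, 35%; a loss of dihydrogen from a cyclohexa-1,4-diene to an arene, 45 steps: -3.4 kcal/mol, 47%. Eight of ten or more of the steps of this step's class keep within 2 points of its median; allow for as much on a next step of the class. Oxidised sulfur needs a larger basis than def2-SVP. On the same geometries the more reliable ωB97M-V/def2-TZVP gives this step a barrier of 29.3 kcal/mol and a reaction energy of -39.5 kcal/mol. At ωB97M-V/def2-TZVP the median reaction energy for this step's class would be about -50 kcal/mol in place of -57.5 kcal/mol.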